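What barrier does the step `c1ccc([C:4](=[O:1])[N-:7][N+:5]#[C:9]c2ccco2)cc1>>c1ccc(-[c:4]2[o:1][c:9](-c3ccco3)[n:5][n:7]2)cc1` have at each of four levels of theory, and how far does each value lie from the value at the level of the geometry itself?

One bond has to be made, C9-O1, and no bond has to be broken outright. On the left, O1 is the carbonyl oxygen, double-bonded to C4. C4 carries the phenyl ring and is joined to N7, which bears the formal negative charge. N7 is joined to N5, which bears the formal positive charge and is triply bonded to C9, and C9 carries the furan ring. In the product, C4-O1 drops to a single bond and N7-C4 rises to a double bond, while C9-N5, triple on the left, is a ring bond on the right. The chain of O1, C4, N7, N5 and C9 is closed into a five-membered ring, the formal charges are gone, and the phenyl and furan rings stay in place as substituents on C4 and C9.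

The step drawn here, read from left to right, is a ring closure of an N-acyl nitrile imine to a 1,3,4-oxadiazole.

The saddle point and the minima on both sides were optimised at B3LYP-D3(BJ)/def2-SVP, and every other level is a single point on those structures. Barriers are counted from the reactant at its lowest located minimum; unless something else is named they are given in electronic energy, in the gas phase, at B3LYP-D3(BJ)/def2-SVP. How high is the saddle point at the level of the geometry, and what is the energy of the whole step? The calculation puts the step at a barrier of 5.9 kcal/mol in electronic energy above the reactant at its lowest located minimum at B3LYP-D3(BJ)/def2-SVP in the gas phase. Beside it stands a reaction energy in electronic energy between the separate, relaxed molecules of the two sides at B3LYP-D3(BJ)/def2-SVP in the gas phase that comes to -31.4 kcal/mol.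

What do the other levels give for this saddle point, and in which direction does each value differ? Two of them share a functional and differ in basis set, and the last has another functional on the basis set of the second.

Take ωB97X-D/def2-SVP next, which keeps the basis set of the geometry's level. Single points there yield a barrier of 6.3 kcal/mol in electronic energy above the reactant at its lowest located minimum at ωB97X-D/def2-SVP//B3LYP-D3(BJ)/def2-SVP in the gas phase. For the two sides there is a reaction energy in electronic energy between the separate, relaxed molecules of the two sides at ωB97X-D/def2-SVP//B3LYP-D3(BJ)/def2-SVP in the gas phase that comes to -37.3 kcal/mol. Going from B3LYP-D3(BJ)/def2-SVP to ωB97X-D/def2-SVP//B3LYP-D3(BJ)/def2-SVP, in electronic energy in the gas phase, moves the barrier, counted from the reactant at its lowest located minimum, by 0.4 kcal/mol, which counts as about the same.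

What happens when the functional stays and the basis set is that of ωB97X-D/def2-TZVP? The step now shows a barrier of 5.4 kcal/mol in electronic energy above the reactant at its lowest located minimum at ωB97X-D/def2-TZVP//B3LYP-D3(BJ)/def2-SVP in the gas phase. Its two sides are separated by a reaction energy in electronic energy between the separate, relaxed molecules of the two sides at ωB97X-D/def2-TZVP//B3LYP-D3(BJ)/def2-SVP in the gas phase that comes to -37.7 kcal/mol. Going from B3LYP-D3(BJ)/def2-SVP to ωB97X-D/def2-TZVP//B3LYP-D3(BJ)/def2-SVP, in electronic energy in the gas phase, moves the barrier, counted from the reactant at its lowest located minimum, by 0.5 kcal/mol, which counts as about the same.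

One level remains, ωB97M-V/def2-TZVP. What does it give for the step? Single points on the saddle point and the reactant come out as a barrier of 3.6 kcal/mol in electronic energy above the reactant at its lowest located minimum at ωB97M-V/def2-TZVP//B3LYP-D3(BJ)/def2-SVP in the gas phase. For the two sides the calculation has a reaction energy in electronic energy between the separate, relaxed molecules of the two sides at ωB97M-V/def2-TZVP//B3LYP-D3(BJ)/def2-SVP in the gas phase that comes to -41.0 kcal/mol. Going from B3LYP-D3(BJ)/def2-SVP to ωB97M-V/def2-TZVP//B3LYP-D3(BJ)/def2-SVP, in electronic energy in the gas phase, lowers the barrier, counted from the reactant at its lowest located minimum, by 2.3 kcal/mol.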